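One partner, `O=[C:7]=[C:8](F)F`, is a chain of three heavy atoms: the oxygen atom is double-bonded to C7, and C7 is double-bonded to C8, which carries two fluorine atoms. C7 bears no other group. The other partner, `CC[C:3]#[C:2]C(C)=O`, holds a carbon-carbon triple bond between C3 and C2. An ethyl group is attached to C3 and an acetyl group to C2, so the methylene carbon of the ethyl group stands next to C3 and the carbonyl carbon of the acetyl group stands next to C2.

The reaction as drawn is `O=[C:7]=[C:8](F)F.CC[C:3]#[C:2]C(C)=O>>CC[C:3]1=[C:2](C(C)=O)[C:7](=O)[C:8]1(F)F`. As drawn, from left to right, this step is a [2+2] cycloaddition of a ketene with an alkyne to a cyclobutenone. The ring of `CC[C:3]1=[C:2](C(C)=O)[C:7](=O)[C:8]1(F)F` has four atoms. C8-C3 and C7-C2 are the new bonds, so C8 ends up joined to the carbon with the ethyl group and C7 to the carbon with the acetyl group. C8-C7 drops to a single bond. C2-C3, a triple bond on the left of the arrow, is a double bond on the right. In the product, C3 keeps the ethyl group, C2 keeps the acetyl group, C7 keeps its oxygen atom and C8 keeps both fluorine atoms. The drawing leaves open where the transition state lies and how the new bonds share the change.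

For the energies below, unless something else is named, barriers are counted from the complex of the two partners and given in electronic energy, in the gas phase, at B3LYP-D3(BJ)/def2-SVP. For the bonds, charges are IAO charges and bond orders are Wiberg bond orders in the IAO basis. The atoms to watch along the path are C7 with C2 and C8 with C3. The point at 1% of the stretch of the path in which the bonds change has an electronic energy at B3LYP-D3(BJ)/def2-SVP in the gas phase of 3.8 kcal/mol above the complex of the two partners, with 2.96 Å for C8-C3 (bond order 0.02), 2.41 Å for C7-C2 (0.10). Where does the transition state lie? The transition state is reached at 14% of the stretch of the path in which the bonds change. The climb to that saddle point comes out as a 6.2 kcal/mol barrier above the complex of the two partners, in electronic energy at B3LYP-D3(BJ)/def2-SVP in the gas phase. Beside it stands an 8.1 kcal/mol barrier above the complex of the two partners, in electronic energy at ωB97M-V/def2-TZVP//B3LYP-D3(BJ)/def2-SVP in the gas phase. Judged by how far the bond changes have come at the transition state, 20% on average (under 40% early, over 60% late), the transition state is early; the per cent of the stretch says where it lies on the way, which is another measure. The pairs to compare at the saddle point are C7 with C2 and C8 with C3: at the transition state, C8-C3 is less advanced than C7-C2.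

Do C8-C3 and C7-C2 change together or one after the other? Along the path C8-C3 lags behind C7-C2. C7-C2 has made half of its change by 20% of the stretch of the path in which the bonds change, and C8-C3 has made half of its change by 64% of that stretch. The path runs in two stages through a single transition state, with no minimum between them. Now C8 and C3 are the atoms to look at, with C7 and C2 beside them. The point at 50% of the stretch of the path in which the bonds change has an electronic energy at B3LYP-D3(BJ)/def2-SVP in the gas phase of 0.7 kcal/mol above the complex of the two partners, with 2.45 Å for C8-C3 (bond order 0.31), 1.57 Å for C7-C2 (0.77). The point at 50% of that stretch is not the path's end: its energy stands 70.9 kcal/mol above the minimum at the product end of the path. The calculation gives a -70.2 kcal/mol reaction energy between the minima at the two ends of the path, in electronic energy at B3LYP-D3(BJ)/def2-SVP in the gas phase.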